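Student: How far does the barrier of this allyl shift depend on the level at which it is evaluated?

Tutor: Start with the bonds. In `CC(=O)c1c[cH:1][cH:11][cH:5][c:8]1[O:10][CH2:6][CH:2]=[CH2:4]` the allyl group hangs on the ring oxygen through O10-C6, and this bond breaks. The free end of the allyl group, C4, meets the ring carbon C5, and C5-C4 forms. Around these two events the drawn bonds rearrange: C8-O10 rises to a double bond, C6-C2 rises to a double bond, and C2-C4 drops to a single bond. What comes out is `CC(=O)C1=C[CH:1]=[CH:11][C@@H:5]([CH2:4][CH:2]=[CH2:6])[C:8]1=[O:10]`, a ring ketone that carries the allyl group on C5, now joined through C4. At the saddle point six of the eight labelled atoms form a ring, in a boat shape, and a bond that changes lies outside that ring.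

The saddle point and the minima on both sides were optimised at B3LYP-D3(BJ)/def2-SVP in the gas phase; every other level enters as a single point on those structures. Two questions are open. What does each change of level do to the barrier? And how high is the barrier at each level?

A convention is needed here: energies are given in electronic energy at B3LYP-D3(BJ)/def2-SVP in the gas phase, unless something else is named, and a barrier is counted from the reactant at its lowest located minimum.

Take the shifts in turn, beginning with the closest relative by name. In electronic energy in the gas phase, the change from B3LYP-D3(BJ)/def2-SVP to B3LYP/def2-SVP//B3LYP-D3(BJ)/def2-SVP raises the barrier, counted from the reactant at its lowest located minimum, by 3.8 kcal/mol. Next comes a different functional with a different basis set: in electronic energy in the gas phase, the change from B3LYP-D3(BJ)/def2-SVP to M06-2X/6-311+G(d,p)//B3LYP-D3(BJ)/def2-SVP raises the barrier, counted from the reactant at its lowest located minimum, by 7.1 kcal/mol. With that functional in another basis set, in electronic energy in the gas phase, the change from B3LYP-D3(BJ)/def2-SVP to M06-2X/def2-TZVP//B3LYP-D3(BJ)/def2-SVP raises the barrier, counted from the reactant at its lowest located minimum, by 8.5 kcal/mol. For the remaining level, in electronic energy in the gas phase, the change from B3LYP-D3(BJ)/def2-SVP to ωB97M-V/def2-TZVP//B3LYP-D3(BJ)/def2-SVP raises the barrier, counted from the reactant at its lowest located minimum, by 7.2 kcal/mol.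

Now the heights themselves, in that order of levels: the barrier in electronic energy above the reactant at its lowest located minimum in the gas phase, always with the saddle point and the minima on both sides as optimised at B3LYP-D3(BJ)/def2-SVP, comes to 35.4 kcal/mol at B3LYP-D3(BJ)/def2-SVP, 39.1 kcal/mol at B3LYP/def2-SVP, 42.4 kcal/mol at M06-2X/6-311+G(d,p), 43.9 kcal/mol at M06-2X/def2-TZVP and 42.6 kcal/mol at ωB97M-V/def2-TZVP.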